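How high is the barrier of the step `C[CH:4]=[N+:6]=[N-:3].c1cncc(C[C:2]#[CH:9])c1>>C[C@@H:4]1[N:6]=[N:3][CH:9]=[C:2]1Cc1cccnc1`, and on what does the quoted number depend?

In the diazo compound `C[CH:4]=[N+:6]=[N-:3]`, C4 carries a methyl group and a hydrogen and is bonded to the central nitrogen N6, and N3 stands at the end of the chain. In the alkyne `[CH:9]#[C:2]Cc1cccnc1`, C9 is the terminal carbon with its hydrogen, and C2 carries a methylene group that links it to the pyridine ring. The product `C[C@@H:4]1[N:6]=[N:3][CH:9]=[C:2]1Cc1cccnc1` holds a ring of five atoms: C4, N6, N3, C9 and C2. Two bonds form. C4-C2 joins the carbon with the methyl group to the alkyne carbon with the methylene group, and N3-C9 joins the end nitrogen to the terminal alkyne carbon. C4-N6 drops to a single bond. C2-C9 is drawn triple in the alkyne and double in the ring.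

As drawn, from left to right, this step is a 1,3-dipolar cycloaddition of a diazo compound to an alkyne.

Three questions are open. How high does the saddle point between these two molecules stand? From which point is that height counted? And what becomes of the number when the same structures are taken to other levels?

The setting, unless another is named: electronic energy, ωB97M-V/def2-TZVP//B3LYP-D3(BJ)/def2-SVP, the gas phase, with a barrier measured from the separated molecules. For this saddle point the calculation arrives at a barrier that comes to 13.7 kcal/mol above the separated molecules, in electronic energy at ωB97M-V/def2-TZVP//B3LYP-D3(BJ)/def2-SVP in the gas phase.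

That count begins with the two molecules apart. The same saddle point also has a barrier that comes to 19.2 kcal/mol above the complex of the two partners, in electronic energy at ωB97M-V/def2-TZVP//B3LYP-D3(BJ)/def2-SVP in the gas phase. How far apart do the two zeros lie? Counted from the complex of the two partners the barrier in electronic energy at B3LYP-D3(BJ)/def2-SVP in the gas phase is 7.0 kcal/mol higher than counted from the separated molecules. One caution: in a basis of this size each partner borrows the other's basis functions once the two are close, which lowers the complex and the transition state by a few kcal/mol against the separated molecules (basis-set superposition).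

The next thing to vary is the level of theory, with the geometries held fixed. One set of structures, the saddle point and the minima on both sides as optimised at B3LYP-D3(BJ)/def2-SVP, gives a barrier in electronic energy above the separated molecules in the gas phase of 10.2 kcal/mol at B3LYP-D3(BJ)/def2-SVP, 8.6 kcal/mol at B3LYP-D3(BJ)/6-31G(d), 12.7 kcal/mol at B3LYP-D3(BJ)/def2-TZVP, 13.6 kcal/mol at ωB97X-D/6-311+G(d,p) and 13.7 kcal/mol at ωB97M-V/def2-TZVP. Each of these can also be read as a shift against the level that produced the geometries. The first comparison keeps the functional and swaps the basis set: going from B3LYP-D3(BJ)/def2-SVP to B3LYP-D3(BJ)/6-31G(d)//B3LYP-D3(BJ)/def2-SVP, in electronic energy in the gas phase, lowers the barrier, counted from the separated molecules, by 1.6 kcal/mol. The second does likewise: going from B3LYP-D3(BJ)/def2-SVP to B3LYP-D3(BJ)/def2-TZVP//B3LYP-D3(BJ)/def2-SVP, in electronic energy in the gas phase, raises the barrier, counted from the separated molecules, by 2.5 kcal/mol. The third swaps both: going from B3LYP-D3(BJ)/def2-SVP to ωB97X-D/6-311+G(d,p)//B3LYP-D3(BJ)/def2-SVP, in electronic energy in the gas phase, raises the barrier, counted from the separated molecules, by 3.4 kcal/mol.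

Where does the step lead, once the ring has closed? The path ends with a reaction energy of -50.2 kcal/mol between the minima at the two ends of the path, in electronic energy at B3LYP-D3(BJ)/def2-SVP in the gas phase. The step carries a reaction energy of -54.0 kcal/mol between the minima at the two ends of the path, in electronic energy at ωB97M-V/def2-TZVP//B3LYP-D3(BJ)/def2-SVP in the gas phase.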